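What sits on the reacting atoms of `CC[C:3](C)=[N+:9]=[N-:2].COC(OC)[C:7]#[CH:6]>>CC[C@@:3]1(C)[N:9]=[N:2][CH:6]=[C:7]1C(OC)OC`? C3, the carbon end of the diazo group, bears a methyl and an ethyl group. C7, the inner carbon of the triple bond, bears the dimethyl acetal group. C6 bears a hydrogen, and N2 bears no group at all. The step drawn here, read from left to right, is a 1,3-dipolar cycloaddition of a diazo compound to an alkyne. Two bonds must form, C3-C7 and N2-C6, while C3-N9 drops to a single bond and C6-C7 drops to a double bond. The product holds a ring of five atoms: C3, N9, N2, C6 and C7.

How high should the climb be, judged from these structures alone? The forecaster reasoned that the two alkyl groups would raise the occupied frontier orbital of the dipole. It thought the acetal would slightly lower the empty orbital of the alkyne. The forecaster judged the acetal a weak activator. The forecaster argued that joining the two substituted carbons would push the barrier up. And where should the step end? The forecaster expected a downhill step from trading the triple bond and the dipole for two new sigma bonds. It reasoned that the product ring would lack the full stabilisation of a tautomer. It thought the new quaternary centre would cost some energy as well.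

None of that is a number yet, and a number needs a convention before it can be trusted. What follows is electronic energy at ωB97M-V/def2-TZVP on geometries from B3LYP-D3(BJ)/def2-SVP in the gas phase, with each barrier counted from the separated molecules, wherever nothing else is named. The saddle point stands at a barrier of 9.4 kcal/mol above the separated molecules, in electronic energy at ωB97M-V/def2-TZVP//B3LYP-D3(BJ)/def2-SVP in the gas phase. For that height, the blind forecast of 15.0 kcal/mol for the barrier in electronic energy above the separated molecules at ωB97M-V/def2-TZVP//B3LYP-D3(BJ)/def2-SVP in the gas phase proved 5.6 kcal/mol too high.

Is a bare electronic value enough? Vibrations still have to be counted, and the zero-point term is the place to begin. That term brings a barrier of 10.4 kcal/mol above the separated molecules, in electronic energy with zero-point energy at ωB97M-V/def2-TZVP//B3LYP-D3(BJ)/def2-SVP in the gas phase. Next comes a barrier of 9.9 kcal/mol above the separated molecules, in enthalpy at ωB97M-V/def2-TZVP//B3LYP-D3(BJ)/def2-SVP in the gas phase.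

What happens once free energy enters? The harmonic treatment opens with a barrier of 23.9 kcal/mol above the separated molecules, in free energy (harmonic, 1 atm) at ωB97M-V/def2-TZVP//B3LYP-D3(BJ)/def2-SVP in the gas phase. How much hangs on the treatment of the soft vibrations? The calculation arrives at a barrier of 24.5 kcal/mol above the separated molecules, in free energy (low modes after Grimme, 1 atm) at ωB97M-V/def2-TZVP//B3LYP-D3(BJ)/def2-SVP in the gas phase.

One choice remains open, the standard state. A standard state for dissolved species fixes the concentration of each at a mole per litre, where the other convention fixes the pressure at an atmosphere. The harmonic treatment on that footing yields a barrier of 22.0 kcal/mol above the separated molecules, in free energy (harmonic, 1 M) at ωB97M-V/def2-TZVP//B3LYP-D3(BJ)/def2-SVP in the gas phase. The low-mode treatment ends at a barrier of 22.6 kcal/mol above the separated molecules, in free energy (low modes after Grimme, 1 M) at ωB97M-V/def2-TZVP//B3LYP-D3(BJ)/def2-SVP in the gas phase.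

Where does the step lead? The path has a reaction energy of -57.5 kcal/mol between the minima at the two ends of the path, in electronic energy at ωB97M-V/def2-TZVP//B3LYP-D3(BJ)/def2-SVP in the gas phase. The geometries themselves give a reaction energy of -52.6 kcal/mol between the minima at the two ends of the path, in electronic energy at B3LYP-D3(BJ)/def2-SVP in the gas phase. The two sides show a reaction energy of -63.5 kcal/mol between the separate, relaxed molecules of the two sides, in electronic energy at ωB97M-V/def2-TZVP//B3LYP-D3(BJ)/def2-SVP in the gas phase. The blind forecast of -40.0 kcal/mol for the reaction energy in electronic energy between the separate, relaxed molecules of the two sides at ωB97M-V/def2-TZVP//B3LYP-D3(BJ)/def2-SVP in the gas phase proved 23.5 kcal/mol too high.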